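A: Here is the drawing: `C[C:7]1=[CH:6][CH2:5][S:10](=O)(=O)[CH2:3][CH:9]=[C:2]1c1cc(F)cc(F)c1>>C/[C:7]([CH:6]=[CH2:5])=[C:2](\c1cc(F)cc(F)c1)[CH:9]=[CH2:3].O=[S:10]=O`.

B: What sits around the reacting atoms?

A: The ring of `C[C:7]1=[CH:6][CH2:5][S:10](=O)(=O)[CH2:3][CH:9]=[C:2]1c1cc(F)cc(F)c1` has seven atoms. S10 bears two oxygens and stands between two methylene groups, C3 and C5. C5 is bonded to C6 and C3 to C9, so each methylene stands next to a ring double bond. Those double bonds are C6-C7 and C2-C9. C7 carries a methyl group, C2 carries a difluorophenyl group, and these two carbons are bonded to each other.

B: Which bonds have to change?

A: Two bonds break, C3-S10 and C5-S10. C5-C6 rises to a double bond, C9-C3 rises to a double bond, and C7-C2 rises to a double bond. C6-C7 drops to a single bond, and C2-C9 drops to a single bond.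

A: As drawn, from left to right, this step is a cheletropic loss of sulfur dioxide from a 2,7-dihydrothiepine 1,1-dioxide to a hexa-1,3,5-triene whose middle double bond is cis along the chain. In the triene that forms, the chain runs cis through the middle double bond, so the two other groups on that bond, one of them a methyl group, stand cis to each other; whether the bond is labelled E or Z depends only on the priority ranks of its groups.

B: What would someone reason from the structures alone?

A: The forecaster reasoned that both carbon-sulfur bonds would break in one concerted motion. It thought the ring was pre-organised for that motion. It reasoned that a developing radical or partial charge at C3 and C5 would be spread over the neighbouring double bonds. It expected an easy step because the ring was flexible and the triene would gain full conjugation. For the overall energy, the forecaster mistakenly reasoned that two carbon-sulfur bonds would be traded for two new pi bonds, though the net gain is only one pi bond. It expected the conjugation of the triene to offset part of that cost.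

B: Then the climb itself, in bare electronic energy.

A: For the numbers, energies are given in electronic energy at ωB97M-V/def2-TZVP//B3LYP-D3(BJ)/def2-SVP in the gas phase, unless something else is named, and a barrier is counted from the reactant at its lowest located minimum. The calculation gives a 40.2 kcal/mol barrier in electronic energy above the reactant at its lowest located minimum at ωB97M-V/def2-TZVP//B3LYP-D3(BJ)/def2-SVP in the gas phase. The blind forecast of 28.0 kcal/mol for the barrier in electronic energy above the reactant at its lowest located minimum at ωB97M-V/def2-TZVP//B3LYP-D3(BJ)/def2-SVP in the gas phase was 12.2 kcal/mol too low.

B: And with vibration brought in?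

A: Adding zero-point energy brings us to a 37.2 kcal/mol barrier in electronic energy with zero-point energy above the reactant at its lowest located minimum at ωB97M-V/def2-TZVP//B3LYP-D3(BJ)/def2-SVP in the gas phase.

B: Remind me what the enthalpy of activation is.

A: The enthalpy of activation is the heat content of the saddle point minus that of the reactant, with vibrational and thermal terms included. For this step the calculation has a 37.9 kcal/mol barrier in enthalpy above the reactant at its lowest located minimum at ωB97M-V/def2-TZVP//B3LYP-D3(BJ)/def2-SVP in the gas phase.

B: Free energy?

A: The harmonic treatment yields a 35.6 kcal/mol barrier in free energy (harmonic, 1 atm) above the reactant at its lowest located minimum at ωB97M-V/def2-TZVP//B3LYP-D3(BJ)/def2-SVP in the gas phase. With low modes after Grimme, the step shows a 36.1 kcal/mol barrier in free energy (low modes after Grimme, 1 atm) above the reactant at its lowest located minimum at ωB97M-V/def2-TZVP//B3LYP-D3(BJ)/def2-SVP in the gas phase.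

B: How about the standard state?

A: On the molar scale, the harmonic treatment yields a 35.6 kcal/mol barrier in free energy (harmonic, 1 M) above the reactant at its lowest located minimum at ωB97M-V/def2-TZVP//B3LYP-D3(BJ)/def2-SVP in the gas phase. The Grimme treatment on that scale yields a 36.1 kcal/mol barrier in free energy (low modes after Grimme, 1 M) above the reactant at its lowest located minimum at ωB97M-V/def2-TZVP//B3LYP-D3(BJ)/def2-SVP in the gas phase.

B: And the minimum at the near end of the path, as a starting point of its own?

A: That zero gives a 40.2 kcal/mol barrier in electronic energy above the minimum at the reactant end of the path at ωB97M-V/def2-TZVP//B3LYP-D3(BJ)/def2-SVP in the gas phase.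

B: Where does the step lead?

A: The path shows a 25.5 kcal/mol reaction energy in electronic energy between the minima at the two ends of the path at ωB97M-V/def2-TZVP//B3LYP-D3(BJ)/def2-SVP in the gas phase. Another method reports a 16.1 kcal/mol reaction energy in electronic energy between the minima at the two ends of the path at B3LYP-D3(BJ)/def2-SVP in the gas phase. The separate molecules give a 23.6 kcal/mol reaction energy in electronic energy between the separate, relaxed molecules of the two sides at ωB97M-V/def2-TZVP//B3LYP-D3(BJ)/def2-SVP in the gas phase. The blind forecast of 8.0 kcal/mol for the reaction energy in electronic energy between the separate, relaxed molecules of the two sides at ωB97M-V/def2-TZVP//B3LYP-D3(BJ)/def2-SVP in the gas phase was 15.6 kcal/mol too low.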